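The same two molecules, `C[C:4](C)=[S+:8][O-:9]` and `CC(C)[C:1]#[C:3]C`, can join in two ways. In `C[C:4](C)=[S+:8][O-:9]` a carbon-sulfur double bond links C4 to S8, and S8 carries O9, with a formal positive charge on S8 and a formal negative charge on O9. C4 bears two methyl groups. The alkyne `CC(C)[C:1]#[C:3]C` has two unlike carbons: C1 bears the isopropyl group and C3 bears a methyl group. In either path C4 and O9 become bonded to the alkyne carbons, and S8 stays between them. What differs is the way round.

Path 1 is drawn as `C[C:4](C)=[S+:8][O-:9].CC(C)[C:1]#[C:3]C>>CC(C)[C:1]1=[C:3](C)[C:4](C)(C)[S:8][O:9]1`. Here C4-C3 forms and O9-C1 forms. The product, `C[C:3]1=[C:1](C(C)C)[O:9][S:8][C:4]1(C)C`, has its ring running through O9, C1, C3, C4 and S8, and the carbon with the isopropyl group is bonded to oxygen. Path 2 is drawn as `C[C:4](C)=[S+:8][O-:9].CC(C)[C:1]#[C:3]C>>CC(C)[C:1]1=[C:3](C)[O:9][S:8][C:4]1(C)C`. Here C4-C1 forms and O9-C3 forms. The product, `C[C:3]1=[C:1](C(C)C)[C:4](C)(C)[S:8][O:9]1`, has its ring running through O9, C3, C1, C4 and S8, and the carbon with the methyl group is bonded to oxygen. On both paths C4-S8 drops to a single bond, and the triple bond between C1 and C3 ends as a double bond.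

Three questions stand open. How far have the new bonds come at each transition state? How high is each barrier? Can the calculation separate the two paths?

The reacting atoms form a ring of five atoms at the transition state of each path. The optimised structure of path 1 has lengths of 2.26 Å for C4-C3 and 2.16 Å for O9-C1 at the transition state of path 1. Path 2 shows lengths of 2.26 Å for C4-C1 and 2.15 Å for O9-C3 at the transition state of path 2.

Lengths alone give no scale for progress along a bond, and bond orders supply one: by bond order is meant the Wiberg bond order in the IAO basis, at B3LYP-D3(BJ)/def2-SVP. For path 1, C4-C3 has covered 34% of the way to its product bond order at the transition state of path 1, and O9-C1 has covered 27% of the way to its product bond order. For path 2, C4-C1 has covered 34% of the way to its product bond order at the transition state of path 2, and O9-C3 has covered 27% of the way to its product bond order. Where do these structures stand along their paths? In the calculation, the transition state is early in both paths.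

The heights come next. What follows is electronic energy at ωB97M-V/def2-TZVP on geometries from B3LYP-D3(BJ)/def2-SVP in the gas phase wherever nothing else is named, with each barrier counted from the separated molecules. The barrier in electronic energy above the separated molecules at ωB97M-V/def2-TZVP//B3LYP-D3(BJ)/def2-SVP in the gas phase on path 2, 24.8 kcal/mol, and that on path 1, 24.9 kcal/mol, are about the same. How wide is the gap between them? The barrier in electronic energy above the separated molecules at ωB97M-V/def2-TZVP//B3LYP-D3(BJ)/def2-SVP in the gas phase of path 1 and that of path 2 lie 0.1 kcal/mol apart, which counts as about the same. Does that allow a verdict between the two ways round? Path 2 and path 1 lie too close to name a winner.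

The paths also end at different products, and the energies of those two ends form a separate question. The reaction energy in electronic energy between the separate, relaxed molecules of the two sides at ωB97M-V/def2-TZVP//B3LYP-D3(BJ)/def2-SVP in the gas phase on path 1, -46.5 kcal/mol, is lower than that on path 2, -44.5 kcal/mol.

The geometries come with energies of their own, and these give one further pair of barriers. The barrier in electronic energy above the separated molecules at B3LYP-D3(BJ)/def2-SVP in the gas phase on path 2, 15.2 kcal/mol, and that on path 1, 14.7 kcal/mol, are about the same.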